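`CC[C:7](=O)[O:9]/[C:4](C)=[N:8]/C(F)F`

N8-C7 has to be made and O9-C7 has to be broken in this reaction: `CC[C:7](=O)[O:9]/[C:4](C)=[N:8]/C(F)F>>CC[C:7](=O)[N:8](C(F)F)[C:4](C)=[O:9]`. As drawn, from left to right, this step is a Mumm rearrangement.

What is the molecule on the left? It is an open chain with O9 at its centre, and O9 links two carbons, C7 and C4. C7 is a carbonyl carbon that carries an ethyl group. C4 carries a methyl group and is double-bonded to N8. N8 has a difluoromethyl group as its other neighbour.

What is the molecule on the right? It is an imide. N8 holds three carbons: C7, C4 and the carbon of the difluoromethyl group. C7 is the carbonyl carbon of a propanoyl group, and C4 is the carbonyl carbon of an acetyl group.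

Which atom changes partners? C7 passes from O9 to N8. O9-C7 is lost and N8-C7 is the new bond.

What becomes of the two links at C4? C4-O9 rises to a double bond, and C4-N8 drops to a single bond. O9 ends as the carbonyl oxygen of the acetyl group, with C4 as its one neighbour.

The geometries come from B3LYP-D3(BJ)/def2-SVP and stay the same at both levels; all energies are electronic energies in the gas phase; reaction energies are differences between the reactant and the product, each at its lowest located minimum. This step's reaction energy reads -17.0 kcal/mol at B3LYP-D3(BJ)/def2-SVP and -12.9 kcal/mol at B3LYP-D3(BJ)/def2-TZVP, a shift of +4.1 kcal/mol. Over 155 counted steps of this class, the median shift is +2.1 kcal/mol, with eight of ten between +1.2 kcal/mol and +2.9 kcal/mol; among those counted, this step lies over that span. As to a further step of the class, add 2.1 kcal/mol to the value at B3LYP-D3(BJ)/def2-SVP, and the result estimates that step's reaction energy at B3LYP-D3(BJ)/def2-TZVP, allowing 0.9 kcal/mol, that span's farthest reach from its median; the margin tells how well the one level can stand in for the other in this class, not how accurate either is. Applied to this step, the rule turns -17.0 kcal/mol into -14.9 kcal/mol (plus 2.1 kcal/mol), where B3LYP-D3(BJ)/def2-TZVP gives -12.9 kcal/mol; the difference, 2.0 kcal/mol, is outside the margin; if the 2.1 kcal/mol is left out, the gap comes to 4.1 kcal/mol.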